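I start with the drawing: `NC(=O)[CH:10]=[CH2:7].O=[N+]([O-])c1cccc([C:6](=[O:5])[O:2][OH:1])c1>>NC(=O)[C@H:10]1[CH2:7][O:1]1.O=[N+]([O-])c1cccc([C:6]([OH:5])=[O:2])c1`. On the left, C7 and C10 hold the double bond. C7 is a bare methylene end. C10 carries one hydrogen and the amide group. In the other molecule, O1 stands at the end of the peroxy chain and carries H1. O2 links O1 to C6. C6 carries O5 as its carbonyl oxygen and also the benzene ring, with the nitro group in the meta position.

Now I read the changes off the two sides. C7-O1 and C10-O1 form, and H1-O5 forms too. That makes three new bonds. O1-O2 and O1-H1 break, so two bonds are lost. C7-C10 drops to a single bond. O2-C6 rises to a double bond, and C6-O5 drops to a single bond. The amide product carries a three-membered ring.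

The step drawn here, read from left to right, is an epoxidation of an alkene by a peracid (the Prilezhaev reaction).

There is one saddle point here. How high is it? Which kind of energy do I quote, and from which starting point do I count? I fix a reference. Barriers are counted from the separated molecules; unless something else is named they are given in electronic energy, in the gas phase, at ωB97M-V/def2-TZVP//B3LYP-D3(BJ)/def2-SVP. The calculation gives a 23.6 kcal/mol barrier in electronic energy above the separated molecules at ωB97M-V/def2-TZVP//B3LYP-D3(BJ)/def2-SVP in the gas phase.

I go through the kinds of energy one at a time. Zero-point energy comes next, and here I have a 23.7 kcal/mol barrier in electronic energy with zero-point energy above the separated molecules at ωB97M-V/def2-TZVP//B3LYP-D3(BJ)/def2-SVP in the gas phase. Then comes enthalpy, with a 23.5 kcal/mol barrier in enthalpy above the separated molecules at ωB97M-V/def2-TZVP//B3LYP-D3(BJ)/def2-SVP in the gas phase. Now free energy, where the saddle point stands at a 35.1 kcal/mol barrier in free energy (harmonic, 1 atm) above the separated molecules at ωB97M-V/def2-TZVP//B3LYP-D3(BJ)/def2-SVP in the gas phase.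

The treatment after Grimme gives each vibration an entropy between that of a harmonic oscillator and that of a free rotor, closer to the rotor the softer the vibration, while zero-point energy and enthalpy stay harmonic. With it I get a 36.9 kcal/mol barrier in free energy (low modes after Grimme, 1 atm) above the separated molecules at ωB97M-V/def2-TZVP//B3LYP-D3(BJ)/def2-SVP in the gas phase.

The standard state is my last switch. The harmonic treatment now yields a 33.2 kcal/mol barrier in free energy (harmonic, 1 M) above the separated molecules at ωB97M-V/def2-TZVP//B3LYP-D3(BJ)/def2-SVP in the gas phase. The Grimme treatment yields a 35.0 kcal/mol barrier in free energy (low modes after Grimme, 1 M) above the separated molecules at ωB97M-V/def2-TZVP//B3LYP-D3(BJ)/def2-SVP in the gas phase.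

All of these count from the separated molecules. What happens if I count from the complex of the two partners? That zero brings a 29.2 kcal/mol barrier in electronic energy above the complex of the two partners at ωB97M-V/def2-TZVP//B3LYP-D3(BJ)/def2-SVP in the gas phase. I keep the same zero and take free energy with the Grimme treatment, which brings a 28.8 kcal/mol barrier in free energy (low modes after Grimme, 1 atm) above the complex of the two partners at ωB97M-V/def2-TZVP//B3LYP-D3(BJ)/def2-SVP in the gas phase.

How far apart do the two zeros lie? Counted from the complex of the two partners the barrier in electronic energy at B3LYP-D3(BJ)/def2-SVP in the gas phase is 8.3 kcal/mol higher than counted from the separated molecules. One caution: in a basis of this size each partner borrows the other's basis functions once the two are close, which lowers the complex and the transition state by a few kcal/mol against the separated molecules (basis-set superposition).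

Where does the step lead? The step has a reaction energy of -57.8 kcal/mol in electronic energy between the minima at the two ends of the path at B3LYP-D3(BJ)/def2-SVP in the gas phase. It has a reaction energy of -57.0 kcal/mol in electronic energy between the minima at the two ends of the path at ωB97M-V/def2-TZVP//B3LYP-D3(BJ)/def2-SVP in the gas phase.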